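`c1ccc([C:2]2=[N:3][C@H:1](C3CC3)[CH2:9]2)cc1`

A: The bonds at stake are C9-C1, C9-C2, N3-C1 and C2-N3, in `c1ccc([C:2]2=[N:3][C@H:1](C3CC3)[CH2:9]2)cc1>>c1ccc([C:2](/[N:3]=[CH:1]\C2CC2)=[CH2:9])cc1`.

B: What happens to each of them?

A: C9-C1 breaks. C9-C2 rises to a double bond, N3-C1 rises to a double bond, and C2-N3 drops to a single bond.

B: And the substituents?

A: The phenyl group stands on C2 and the cyclopropyl group on C1. The four-membered ring of the reactant opens, and the product is an open chain that carries both groups.

A: As drawn, from left to right, this step is a four-electron ring opening of a 1-azetine.

B: Then I have three questions. How high is the saddle point, from which starting point is its height counted, and how far does the number move when the energy is taken from another method on the same geometries?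

A: For the count, barriers are counted from the reactant at its lowest located minimum; unless something else is named they are given in electronic energy, in the gas phase, at ωB97M-V/def2-TZVP//B3LYP-D3(BJ)/def2-SVP. The step has a barrier in electronic energy above the reactant at its lowest located minimum at ωB97M-V/def2-TZVP//B3LYP-D3(BJ)/def2-SVP in the gas phase that comes to 40.3 kcal/mol.

B: The path also has a minimum at its reactant end. What does a count from there give?

A: From that minimum, the step has a barrier in electronic energy above the minimum at the reactant end of the path at ωB97M-V/def2-TZVP//B3LYP-D3(BJ)/def2-SVP in the gas phase that comes to 40.2 kcal/mol.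

B: Now the other methods, side by side. What does each give?

A: On the geometries optimised at B3LYP-D3(BJ)/def2-SVP, the saddle point's and those of the minima on both sides, the barrier in electronic energy above the reactant at its lowest located minimum in the gas phase comes to 36.6 kcal/mol at B3LYP-D3(BJ)/def2-SVP, 37.7 kcal/mol at B3LYP/6-31G(d), 41.1 kcal/mol at M06-2X/6-31G(d), 42.6 kcal/mol at ωB97X-D/def2-SVP and 40.3 kcal/mol at ωB97M-V/def2-TZVP.

B: And how does each compare with the method that made the geometries?

A: Set against B3LYP-D3(BJ)/def2-SVP, B3LYP/6-31G(d)//B3LYP-D3(BJ)/def2-SVP raises the barrier, counted from the reactant at its lowest located minimum, by 1.1 kcal/mol, both in electronic energy in the gas phase. Next, set against B3LYP-D3(BJ)/def2-SVP, M06-2X/6-31G(d)//B3LYP-D3(BJ)/def2-SVP raises the barrier, counted from the reactant at its lowest located minimum, by 4.5 kcal/mol, both in electronic energy in the gas phase. Then, set against B3LYP-D3(BJ)/def2-SVP, ωB97X-D/def2-SVP//B3LYP-D3(BJ)/def2-SVP raises the barrier, counted from the reactant at its lowest located minimum, by 5.9 kcal/mol, both in electronic energy in the gas phase.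

B: What does a solvent continuum do to the barrier?

A: Going from the gas phase to a conductor-like polarizable continuum model of acetonitrile at B3LYP-D3(BJ)/def2-SVP, in electronic energy, moves the barrier, counted from the reactant at its lowest located minimum, by 0.3 kcal/mol, which counts as about the same.

B: And a second solvent?

A: With one model, going from the gas phase to a conductor-like polarizable continuum model of toluene at B3LYP-D3(BJ)/def2-SVP, in electronic energy, moves the barrier, counted from the reactant at its lowest located minimum, by 0.1 kcal/mol, which counts as about the same. With the other, going from the gas phase to the SMD (solvation model based on density) continuum model of toluene at B3LYP-D3(BJ)/def2-SVP, in electronic energy, moves the barrier, counted from the reactant at its lowest located minimum, by 0.8 kcal/mol, which counts as about the same.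

B: Where does the step lead, from the ring to the open chain?

A: The step has a reaction energy in electronic energy between the minima at the two ends of the path at B3LYP-D3(BJ)/def2-SVP in the gas phase that comes to -4.6 kcal/mol. The step shows a reaction energy in electronic energy between the minima at the two ends of the path at ωB97M-V/def2-TZVP//B3LYP-D3(BJ)/def2-SVP in the gas phase that comes to 0.0 kcal/mol.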